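How high is the barrier when a boryl group on copper meets an alkene held by the same metal? The step is drawn here: `[Cu:3]<-1(<-[C:1]2N(C=CN2c2c(cccc2C)C)c2c(C)cccc2C)(<-[CH:7](=[CH2:5]1)C[NH:6]C(=S)N1[C@@H](CC(c2ccco2)=N1)c1ccco1)[B:2]1OCC[O:4]1>>[Cu:3]([C@H:7]([CH2:5][B:2]1[O:4]CCO1)C[NH:6]C(N1N=C(C[C@H]1c1occc1)c1ccco1)=S)<-[C:1]1N(C=CN1c1c(cccc1C)C)c1c(cccc1C)C` What happens here is the shift of a boryl group from copper to the end carbon of a bound alkene. By the drawing, C5-B2 forms, and Cu3-B2 and Cu3-C5 break. The origin of the coordinates and energies is OrbMol v2, a neural network potential. The complex was taken as a singlet throughout. OrbMol v2 approximates ωB97M-V/def2-TZVPD, and a small network trained at this level on similar steps corrected energies and geometries alike.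

The drawing first gives the partners of the metal. The ligands of Cu3 at the start include a dixylyl imidazolylidene carbene and a boryl group. The carbene carbon is C1, set between the ring nitrogens, and each of these nitrogens carries an aryl ring with methyl groups at both ortho positions. B2 sits in a ring with O4, another oxygen and an ethane bridge. The remaining partner is the alkene, held side-on through C7 and C5. C5 is the terminal methylene carbon, and C7 carries a methylene group that leads to the nitrogen bearing H6. That nitrogen belongs to a thiourea, whose other nitrogen lies in a ring with an adjacent imine nitrogen. Furyl groups sit on the imine carbon of this ring and on the stereogenic carbon attached to the thiourea nitrogen. In the end structure, B2 sits on C5, while Cu3 keeps the carbene and holds C7 through a sigma bond, which makes C7 a stereocentre. The direction of addition was set by the drawing and not found by the calculation, and the direction with Cu3 on C5 is not told here.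

The drawing leaves several matters open. Does Cu3 let go of C5 before the transition state, or after it? How far does the C7-C5 link stretch? Does H6 reach toward O4 as the boryl group moves?

The lengths answer in turn. Cu3-B2 is 2.05 Å in the reactant form and 2.09 Å at the saddle. In the reactant form Cu3-C5 is 2.02 Å, at the transition state 2.02 Å, in the product form 2.97 Å. C7-C5 is 1.39 Å in the reactant form, 1.49 Å at the saddle point and 1.56 Å in the product form. Cu3-C7 runs from 2.10 Å through 2.00 Å at the transition state to 1.96 Å, and Cu3-C1 is 1.96 Å in the reactant form, 1.89 Å at the saddle and 1.93 Å in the product form. In the product form C5-B2 reads 1.55 Å. No length is given for C5-B2 at the saddle point, where the method is less certain. At the saddle point the distance H6···O4 measures 3.3 Å; it is 4.2 Å in the reactant form and 2.0 Å in the product form.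

Counting starts at the starting minimum, with gas-phase electronic energy. The step carries a barrier of 12.5 kcal/mol. The path began from a single starting conformer. The end lies 22.0 kcal/mol below the start, which leaves 34.5 kcal/mol for the reverse step. Zero-point energy is left out of the electronic energies. The other steps of the cycle were left out.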